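The groups at the reacting atoms can be read straight from the structures in `CC(=O)[N-:5][N+:9](C)=[CH2:3].CS(=O)(=O)/[CH:2]=[CH:8]/C>>CC(=O)[N:5]1[N:9](C)[CH2:3][C@@H:2](S(C)(=O)=O)[C@@H:8]1C`. The step drawn here, read from left to right, is a 1,3-dipolar cycloaddition of an azomethine imine to an alkene. One partner, `CC(=O)[N-:5][N+:9](C)=[CH2:3]`, offers a chain of three reacting atoms: C3, N9 and N5. C3 is a methylene end, bearing two hydrogens and joined by a double bond to N9. N9 carries the formal positive charge and a methyl group. N5 is bonded to N9, carries the formal negative charge and bears an acetyl group, whose carbonyl carbon stands directly on N5. The other partner, `CS(=O)(=O)/[CH:2]=[CH:8]/C`, offers two reacting atoms, C2 and C8, joined by a double bond. C2 bears one hydrogen and a methylsulfonyl group, attached through sulfur. C8 bears one hydrogen and a methyl group. These two groups stand trans across the double bond as drawn. Two bonds form between the partners. C3-C2 forms between the methylene end and the carbon that bears the sulfonyl group, and N5-C8 forms between the acetylated nitrogen and the carbon that bears the methyl group. C3-N9 drops to a single bond, and C2-C8 drops to a single bond. The product, `CC(=O)[N:5]1[N:9](C)[CH2:3][C@@H:2](S(C)(=O)=O)[C@@H:8]1C`, holds a new five-membered ring of N5, N9, C3, C2 and C8, in which neither nitrogen carries a formal charge, and C2 and C8 are now stereocentres. The saddle point between these structures has the exo shape. Geometries from B3LYP-D3(BJ)/def2-SVP; on them electronic energies in the gas phase, barriers from the complex of the two partners. The two molecules first bind to a complex that lies 10.9 kcal/mol below them at B3LYP-D3(BJ)/def2-SVP; the saddle point lies above that complex and 0.9 kcal/mol below the separated molecules: hence the barriers here count from the complex. One caution: in a basis of this size each partner borrows the other's basis functions once the two are close, which lowers the complex and the transition state by a few kcal/mol against the separated molecules (basis-set superposition). 10.0 kcal/mol at B3LYP-D3(BJ)/def2-SVP, 13.8 kcal/mol at ωB97M-V/def2-TZVP: this step's barrier moves by +3.8 kcal/mol between the two. That move has a median of +3.7 kcal/mol in its class (133 steps computed alike) and runs from +2.5 kcal/mol to +4.4 kcal/mol in eight of ten: this step lies inside that span. The barrier at B3LYP-D3(BJ)/def2-SVP with the class's median added came within 1.2 kcal/mol of the barrier at ωB97M-V/def2-TZVP in eight of ten or more of these steps: allow for as much on a next step of the class. On this step itself 10.0 kcal/mol with the median added gives 13.7 kcal/mol, 0.1 kcal/mol from the 13.8 kcal/mol at ωB97M-V/def2-TZVP: within that allowance; with nothing added the two barriers lie 3.8 kcal/mol apart; this step is one of the 133 steps counted.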